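The trifluoromethoxy member: `CC(C)(OC(F)(F)F)[C:5]#[CH:9].Cl[B:3](Cl)[Cl:2]>>CC(C)(OC(F)(F)F)/[C:5](=[CH:9]/[B:3](Cl)Cl)[Cl:2]`. The 2-fluorophenyl member: `CC(C)(c1ccccc1F)[C:5]#[CH:9].Cl[B:3](Cl)[Cl:2]>>CC(C)(c1ccccc1F)/[C:5](=[CH:9]/[B:3](Cl)Cl)[Cl:2]`.

Each of the two reactions drawn here, read from left to right, is a haloboration of an alkyne, boron and the halogen adding to one side over four centres.

The single change between the two structures is one group on the carbon that carries C5: the trifluoromethoxy member has a trifluoromethoxy group there, and the 2-fluorophenyl member has a 2-fluorophenyl group. In the trifluoromethoxy group, an oxygen links this tertiary carbon to a carbon bearing three fluorine atoms. In the 2-fluorophenyl group, the corresponding carbon, here quaternary, is attached directly to a benzene ring, and the fluorine stands on the ring carbon beside the point of attachment. Two methyl groups complete the carbon that carries C5 in both members. No bond of that carbon forms or breaks, and the changed group stands one carbon away from C5, on no atom whose bonds change.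

Each alkyne is terminal: C9 carries the hydrogen, and C5 carries the dimethyl-substituted carbon. The partner in both reactions is boron trichloride, with B3 bearing three chlorine atoms, among them Cl2. In both reactions two bonds form and one breaks: C9-B3 forms, C5-Cl2 forms, and B3-Cl2 breaks. C9-C5, drawn as a triple bond in the alkyne, is drawn as a double bond in the product. Each product is an alkenyl dichloroborane: C9 keeps its hydrogen and bears B3 with its two remaining chlorine atoms, C5 bears Cl2 and the dimethyl-substituted carbon, and Cl2 and B3 stand on the same side of the double bond.

Every barrier below is computed at B3LYP-D3(BJ)/def2-SVP in the gas phase; for either member a barrier is the height above the separated molecules; gaps of 1.0 kcal/mol or less are left uncalled; both kinds of energy are asked on one set of geometries, optimised at B3LYP-D3(BJ)/def2-SVP, with the harmonic frequencies from there; 298.15 K and 1 atm, ideal gas, are the conditions of the free energies; from two separated molecules a barrier in free energy also counts the free motion that is lost when the two move as one at the saddle point, which the electronic energy leaves out.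

In electronic energy one finds a barrier of 10.8 kcal/mol for the trifluoromethoxy member and of 6.6 kcal/mol for the 2-fluorophenyl member: the 2-fluorophenyl member has the lower one, by 4.2 kcal/mol.

The trifluoromethoxy member comes to a barrier of 22.6 kcal/mol in free energy, the 2-fluorophenyl member to one of 18.9 kcal/mol; the 2-fluorophenyl member's is the lower by 3.7 kcal/mol.

The trifluoromethoxy member's barrier moves by +11.8 kcal/mol from electronic energy to free energy, the 2-fluorophenyl member's by +12.3 kcal/mol: the gap (the 2-fluorophenyl member's barrier less the trifluoromethoxy member's) goes from -4.2 kcal/mol to -3.7 kcal/mol and so moves by 0.5 kcal/mol.

Across 35 counted pairs of 39 reactions in this class, a single barrier moves by a median of 12.2 kcal/mol, the gap of a pair by a median of 0.5 kcal/mol, signs left aside; eight of ten gaps keep within 1.0 kcal/mol; 30 of the pairs have a gap that is called in electronic energy: in free energy the order is kept in 29 of these, turned round in none and too close to call in 1; the count holds this pair too.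

Where a further pair of the class comes in, take the gap in electronic energy as the estimate of the gap in free energy, usually to within 1.0 kcal/mol; a barrier by itself moves by 12.2 kcal/mol in the median, at least twice as far as a gap (0.5 kcal/mol); how true the harmonic treatment is lies outside these numbers.

For this pair the gap's move is 0.5 kcal/mol: within the 1.0 kcal/mol of eight in ten; the pair's order holds: the 2-fluorophenyl member has the lower barrier in electronic energy and in free energy.

How often such an estimate holds was counted on some computed cases of the class; for further cases it may hold less often.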